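`C1[C@@H]2C[C@H:7]([OH:5])[C@H:9]12`

The bonds at stake are C9-H5, O5-H5, C7-C9 and O5-C7, in the reaction `C1[C@@H]2C[C@H:7]([OH:5])[C@H:9]12>>C1C(C[CH:7]=[O:5])[CH2:9]1`. In this step a carbon-hydrogen bond forms, a carbon-carbon bond breaks, a hydrogen-oxygen bond breaks and a carbon-oxygen single bond becomes a double bond; the steps of its class, steps that start from one molecule, taken from two public data sets and computed anew, all share this pattern of bonds between the same elements. The sorting looks at the changing bonds and at which of them share an atom, at nothing beyond in the molecule; the members hold up to 10 non-hydrogen atoms. The reactant `[OH:5][C@H:7]1C[C@H]2C[C@H:9]21` is a saturated bicyclic alcohol of five carbons, in which a four-membered ring and a three-membered ring share one carbon-carbon edge. C9 stands at one end of that shared edge, belongs to both rings and bears one hydrogen. C7 is a member of the four-membered ring alone. It is bonded directly to C9 and carries one hydrogen and the hydroxyl group made up of O5 and H5. The other neighbour of C7 in the ring is a methylene carbon, which links it to the far end of the shared edge. O5 and C9 are both attached to C7 and have no bond to each other. H5 stands on O5 in the reactant and on C9 in the product: C9-H5 forms and O5-H5 breaks. C7-C9 breaks, and the four-membered ring opens. O5-C7 rises to a double bond. At the saddle point the reacting atoms C7, O5, H5 and C9 form a ring of four atoms. The product `[O:5]=[CH:7]CC1C[CH2:9]1`, cyclopropylacetaldehyde, has a new aldehyde group, with C7 bearing one hydrogen and the double bond to O5, and C9 is now a methylene carbon bearing two hydrogens. In this class one molecule passes through the saddle point; its barriers here are measured from the minimum at the reactant end of the path, at B3LYP-D3(BJ)/def2-SVP, on that level's own geometries and harmonic frequencies, the gas ideal at 1 atm, 298.15 K. Three terms lead from the electronic barrier to the free energy of activation: zero-point energy, thermal enthalpy, and minus the temperature times the entropy, each as a change. This step's barrier goes from 69.0 kcal/mol in electronic energy to 64.2 kcal/mol in free energy: by -4.8 kcal/mol. 191 of this class's steps give a median correction of -5.2 kcal/mol; their middle four fifths span -6.4 kcal/mol to -3.9 kcal/mol; the step told here lies inside that range. With only the electronic barrier of a further step in hand: take off 5.2 kcal/mol, keep 1.3 kcal/mol as margin; at least four of five counted steps lay inside. Checked on this step itself: 63.8 kcal/mol from the rule, 64.2 kcal/mol from the calculation, a distance of 0.4 kcal/mol, inside the margin.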